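The bonds to be made and changed are named by the atom labels of the reaction as drawn: `COC(=O)[C:4](C)=[N+:1]=[N-:2].C[C:7](C)=[S:5]>>COC(=O)[C@@:4]1(C)[N:1]=[N:2][C:7](C)(C)[S:5]1`. The step drawn here, read from left to right, is a 1,3-dipolar cycloaddition of a diazo compound to a thiocarbonyl group. Two bonds form, C4-S5 and N2-C7. C4-N1 drops to a single bond, and S5-C7 drops to a single bond. N1-N2 is drawn as a double bond on each side of the arrow. The diazo compound, `COC(=O)[C:4](C)=[N+:1]=[N-:2]`, is a methyl ester. Its diazo carbon, C4, carries a methyl group and the ester group, whose carbonyl carbon is bonded directly to C4. From C4 the chain of three reacting atoms runs through N1 to the terminal nitrogen N2, with a formal positive charge on N1 and a formal negative charge on N2. The partner, `C[C:7](C)=[S:5]`, is thioacetone: C7 carries two methyl groups and a double bond to S5, and S5 has no other bond. Neither reacting carbon bears a hydrogen atom. The pairing of the ends can be read from the labels: the sulfur of the thiocarbonyl group joins the diazo carbon, and the thiocarbonyl carbon joins the terminal nitrogen. New in `COC(=O)[C@@:4]1(C)[N:1]=[N:2][C:7](C)(C)[S:5]1` is a five-membered ring of C4, N1, N2, C7 and S5, and the formal charges are gone. C4 now bears four different substituents, the methyl group, the ester group, S5 and N1, and is drawn with a single configuration; C7 bears its two methyl groups, S5 and N2. The geometries come from B3LYP-D3(BJ)/def2-SVP; the barriers, electronic energies in the gas phase, count from the separated molecules. The barrier of this step: 3.0 kcal/mol at B3LYP-D3(BJ)/def2-SVP; 7.2 kcal/mol at ωB97M-V/def2-TZVP; the move, +4.2 kcal/mol. That move has a median of +4.0 kcal/mol in its class (30 steps computed alike) and runs from +3.2 kcal/mol to +4.8 kcal/mol in eight of ten: this step lies inside that span. In eight of ten or more of these steps the class's median, added to the barrier at B3LYP-D3(BJ)/def2-SVP, gave the barrier at ωB97M-V/def2-TZVP to within 0.8 kcal/mol: on a next step of the class computed alike allow for that much. For this step too the sum came within the allowance: 7.0 kcal/mol, 0.2 kcal/mol from its barrier at ωB97M-V/def2-TZVP; taken as it is, the barrier at B3LYP-D3(BJ)/def2-SVP misses that at ωB97M-V/def2-TZVP by 4.2 kcal/mol; this step is one of the 30 steps counted.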